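The question is which numbers can be quoted as the barrier of this one saddle point, and from where each of them is counted.

In `C1CC1[C@H:8]1[N:4]=[CH:1][CH2:7]1`, C8 carries the cyclopropyl group and is bonded to N4 and C7. C7 is a methylene group joined to C1, and C1 carries one hydrogen and a double bond to N4. The reactant holds a four-membered ring. The product is `C1CC1/[CH:8]=[N:4]\[CH:1]=[CH2:7]`, with the cyclopropyl group on C8. As drawn, from left to right, this step is a four-electron ring opening of a 1-azetine. Comparing the two drawings, C7-C8 breaks. C7-C1 rises to a double bond, N4-C8 rises to a double bond, and C1-N4 drops to a single bond.

This leaves several questions open. How high is the saddle point? Which minimum starts the count? How far does the height move with the level on the same geometries? What does a solvent continuum do to it? Where does the step end?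

Energies are given in electronic energy at ωB97M-V/def2-TZVP//B3LYP-D3(BJ)/def2-SVP in the gas phase, unless something else is named, and a barrier is counted from the reactant at its lowest located minimum. For this ring opening the calculation finds a barrier in electronic energy above the reactant at its lowest located minimum at ωB97M-V/def2-TZVP//B3LYP-D3(BJ)/def2-SVP in the gas phase that comes to 40.0 kcal/mol.

The count has a second starting point as well. Taken from that second start, the step has a barrier in electronic energy above the minimum at the reactant end of the path at ωB97M-V/def2-TZVP//B3LYP-D3(BJ)/def2-SVP in the gas phase that comes to 39.4 kcal/mol.

The next variable is the level of theory, with the geometries left as they are. With the saddle point and the minima on both sides kept as optimised at B3LYP-D3(BJ)/def2-SVP, the barrier in electronic energy above the reactant at its lowest located minimum in the gas phase comes to 36.9 kcal/mol at B3LYP-D3(BJ)/def2-SVP, 40.1 kcal/mol at M06-2X/6-311+G(d,p), 39.9 kcal/mol at M06-2X/def2-TZVP, 40.7 kcal/mol at ωB97X-D/def2-TZVP and 40.0 kcal/mol at ωB97M-V/def2-TZVP.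

Three shifts against the geometry's own level complete this part. In electronic energy in the gas phase, the change from B3LYP-D3(BJ)/def2-SVP to M06-2X/6-311+G(d,p)//B3LYP-D3(BJ)/def2-SVP raises the barrier, counted from the reactant at its lowest located minimum, by 3.3 kcal/mol. Next, in electronic energy in the gas phase, the change from B3LYP-D3(BJ)/def2-SVP to M06-2X/def2-TZVP//B3LYP-D3(BJ)/def2-SVP raises the barrier, counted from the reactant at its lowest located minimum, by 3.0 kcal/mol. The third is this: in electronic energy in the gas phase, the change from B3LYP-D3(BJ)/def2-SVP to ωB97X-D/def2-TZVP//B3LYP-D3(BJ)/def2-SVP raises the barrier, counted from the reactant at its lowest located minimum, by 3.9 kcal/mol.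

Two solvents, each in two continuum models, come last among the variables. Going from the gas phase to a conductor-like polarizable continuum model of acetonitrile at B3LYP-D3(BJ)/def2-SVP, in electronic energy, moves the barrier, counted from the reactant at its lowest located minimum, by 0.5 kcal/mol, which counts as about the same, and going from the gas phase to the SMD (solvation model based on density) continuum model of acetonitrile at B3LYP-D3(BJ)/def2-SVP, in electronic energy, moves the barrier, counted from the reactant at its lowest located minimum, by 0.4 kcal/mol, which counts as about the same. Going from the gas phase to a conductor-like polarizable continuum model of toluene at B3LYP-D3(BJ)/def2-SVP, in electronic energy, moves the barrier, counted from the reactant at its lowest located minimum, by 0.3 kcal/mol, which counts as about the same, and going from the gas phase to the SMD (solvation model based on density) continuum model of toluene at B3LYP-D3(BJ)/def2-SVP, in electronic energy, moves the barrier, counted from the reactant at its lowest located minimum, by 0.8 kcal/mol, which counts as about the same.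

The step ends at the open-chain product. The calculation puts this step at a reaction energy of -4.4 kcal/mol in electronic energy between the minima at the two ends of the path at ωB97M-V/def2-TZVP//B3LYP-D3(BJ)/def2-SVP in the gas phase, and beside it stands a reaction energy of -9.3 kcal/mol in electronic energy between the minima at the two ends of the path at B3LYP-D3(BJ)/def2-SVP in the gas phase.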